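Which bonds have to be made and broken in this step, and between which labelled atoms? `C[C@@H:3]([C:4](O)=[O:5])[NH:7]N>>C[C@H:3]1[O:5][C@@:4]1(O)[NH:7]N`. By its class are meant the steps of two public data sets, computed anew, that share its pattern of bonds formed, broken and changed in order between the same elements.

Two bonds have to be made, N7-C4 and C3-O5, and one has to be broken, C3-N7. The remaining change is at C4-O5, which drops to a single bond.

What are you looking at on the left? The reactant is a carboxylic acid with a hydrazinyl group on the carbon next to the carboxyl carbon. That carbon is C3, and it bears a methyl group, a hydrogen, N7 and C4. C4 is the carboxyl carbon, with a hydroxyl group and a double bond to O5. N7 is the inner nitrogen of the hydrazinyl group, and it bears one hydrogen and the amino end of that group.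

How many molecules take part? You have one on each side of the arrow, the two are isomers, and neither carries a formal charge. The methyl group, the hydroxyl group, the nitrogen-nitrogen bond and the carbon-carbon bond of the backbone appear on both sides as drawn. At the saddle point the reacting atoms C3, C4, O5 and N7 form a ring of four atoms.

And what is new on the right? The product holds a ring of three atoms, C3, O5 and C4, which makes it an epoxide. C3 now bears O5 in place of N7, and C4 bears the ring oxygen, the hydroxyl group and the hydrazinyl group through N7.

Gas phase, electronic energies, barriers from the minimum at the reactant end of the path; the geometries come from B3LYP-D3(BJ)/def2-SVP. 84.1 kcal/mol at M06-2X/def2-TZVP, 81.9 kcal/mol at ωB97M-V/def2-TZVP: this step's barrier moves by -2.2 kcal/mol between the two. The 96 steps of its class computed alike show -0.6 kcal/mol in the median for that change, eight of ten between -2.4 kcal/mol and +0.5 kcal/mol: this step lies inside that span. In eight of ten or more of these steps the class's median, added to the barrier at M06-2X/def2-TZVP, gave the barrier at ωB97M-V/def2-TZVP to within 1.8 kcal/mol: on a next step of the class computed alike allow for that much. This step's own sum, 83.5 kcal/mol, misses its barrier at ωB97M-V/def2-TZVP by 1.6 kcal/mol: within the allowance; without the median added the miss is 2.2 kcal/mol; this step is one of the 96 steps counted.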